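Let us put the fork on the board. All four paths start from the same two molecules, the furan `N#C[c:7]1[cH:2][cH:9]o[cH:3]1` and the alkene `N#C[CH:4]=[CH2:6]`. The furan carries its cyano group on C7, and C7 is joined to C3 on one side and to C2 on the other. The alkene has a methylene end, C6, and a carbon with a cyano group, C4. In every path the ring carbons next to oxygen, C9 and C3, each take one alkene carbon, and the reacting atoms form a ring of six atoms at the transition state.

What differs is which end goes where. In the two meta paths C9-C6 forms and C3-C4 forms, as in `N#C[c:7]1[cH:2][cH:9]o[cH:3]1.N#C[CH:4]=[CH2:6]>>N#C[C:7]1=[CH:2][C@@H:9]2O[C@H:3]1[C@H:4](C#N)[CH2:6]2`. In the two para paths the alkene is turned round: C9-C4 forms and C3-C6 forms, as in `N#C[c:7]1[cH:2][cH:9]o[cH:3]1.N#C[CH:4]=[CH2:6]>>N#C[C:7]1=[CH:2][C@H:9]2O[C@@H:3]1[CH2:6][C@@H:4]2C#N`. Each of these pairings comes in an endo and an exo version, which gives us endo meta, exo para, endo para and exo meta. In all of them C2-C7 rises to a double bond, and C6-C4 drops to a single bond.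

So we have questions. How far have the new bonds come at each saddle point? Do the two new bonds of one path go evenly? How high is each barrier, and how wide is the spread?

We begin with the bonds, and a word on definitions: the bond orders are of Wiberg's kind, in the IAO basis and the charges are IAO charges, at B3LYP-D3(BJ)/def2-SVP. In the endo meta case, on average the two forming bonds stand at 46% of their change in bond order at the transition state of the endo meta path. For exo para, on average the two forming bonds stand at 44% of their change in bond order at the transition state of the exo para path. For endo para, on average the two forming bonds stand at 44% of their change in bond order at the transition state of the endo para path, and for exo meta, on average the two forming bonds stand at 46% of their change in bond order at the transition state of the exo meta path. On the place of the saddle point along the way, the transition state is central in all four paths.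

Now the evenness of the two new bonds. The calculation sorts the four paths like this, in rising order of the synchronicity at the transition state: the exo para path, 0.68, and the endo para path, 0.70, about the same; the endo meta path, 0.85, and the exo meta path, 0.86, about the same. Within the para pair we can ask which bond it is: at the transition state of the exo para path, C9-C4 is less advanced than C3-C6, and likewise at the transition state of the endo para path, C3-C6 is further along than C9-C4.

What do the alkene carbons carry at that point? The endo para saddle point shows a charge of -0.22 e on C4 at the transition state of the endo para path and a charge of -0.26 e on C6. The endo meta one shows a charge of -0.21 e on C4 at the transition state of the endo meta path and a charge of -0.26 e on C6.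

Now we need energies, and the convention is this: barriers are counted from the separated molecules; unless something else is named they are given in electronic energy, in the gas phase, at ωB97M-V/def2-TZVP//B3LYP-D3(BJ)/def2-SVP. The endo meta path has a 21.8 kcal/mol barrier in electronic energy above the separated molecules at ωB97M-V/def2-TZVP//B3LYP-D3(BJ)/def2-SVP in the gas phase on the endo meta path. The exo para path has a 20.7 kcal/mol barrier in electronic energy above the separated molecules at ωB97M-V/def2-TZVP//B3LYP-D3(BJ)/def2-SVP in the gas phase on the exo para path. The endo para path comes to a 20.3 kcal/mol barrier in electronic energy above the separated molecules at ωB97M-V/def2-TZVP//B3LYP-D3(BJ)/def2-SVP in the gas phase on the endo para path. The exo meta path shows a 21.0 kcal/mol barrier in electronic energy above the separated molecules at ωB97M-V/def2-TZVP//B3LYP-D3(BJ)/def2-SVP in the gas phase on the exo meta path. Across the four we find a range of 1.5 kcal/mol between the lowest and the highest value of the barrier in electronic energy above the separated molecules at ωB97M-V/def2-TZVP//B3LYP-D3(BJ)/def2-SVP in the gas phase in the series.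

On the product side, the computed values run in rising order of the reaction energy in electronic energy between the separate, relaxed molecules of the two sides at ωB97M-V/def2-TZVP//B3LYP-D3(BJ)/def2-SVP in the gas phase: the endo para path, -14.3 kcal/mol, and the exo para path, -13.6 kcal/mol, and the exo meta path, -13.4 kcal/mol, and the endo meta path, -13.3 kcal/mol, about the same.

That leaves the two para paths side by side: the barrier in electronic energy above the separated molecules at ωB97M-V/def2-TZVP//B3LYP-D3(BJ)/def2-SVP in the gas phase of the exo para path and that of the endo para path lie 0.4 kcal/mol apart, which counts as about the same. As for a verdict, the endo para path and the exo para path lie too close to name a winner.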